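What has to be known before a single number is worth asking for? The structures. At the reactant end stand two molecules, `C[C:1](C)=[NH:5]` and `C1[C:3](=[NH:4])[CH2:9]1`. One is an imine whose carbon C1 carries two methyl groups and is doubly bonded to N5. The other is a three-membered carbon ring in which C3 is doubly bonded to N4 outside the ring; N4 carries H4, and C9 is one of the two ring methylene carbons joined to C3. The product is `C[C:1](C)([NH2:5])[CH2:9]C[C:3]#[N:4]`, an open chain with an amino group at one end and a cyano group at the other.

Reading the two sides against each other gives the list of changes. C1-C9 forms. N5-H4 forms. C9-C3 breaks, which opens the small ring. N4-H4 breaks. The bond between C3 and N4 becomes the triple bond of the cyano group, and the bond between C1 and N5 becomes a single bond. The atoms C1, N5, H4, N4, C3 and C9 make up a ring of six in the transition state.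

The drawing leaves several things open. Where on the path does the transition state lie? How high is it? Does the hydrogen move while the carbon-carbon link closes, or is there a sequence?

Two conventions are needed for what comes: by bond order is meant the Wiberg bond order in the IAO basis, and energies are given in electronic energy at B3LYP-D3(BJ)/def2-SVP in the gas phase, unless something else is named, and a barrier is counted from the complex of the two partners.

The place to look is near the top of the climb, and the things to look at there are where H4 stands between its two nitrogens, how stretched the ring bond is, and how distant C1 and C9 are. The calculation gives that at 26% of the stretch of the path in which the bonds change the electronic energy at B3LYP-D3(BJ)/def2-SVP in the gas phase is 31.5 kcal/mol above the complex of the two partners, with C1-C9 at 2.58 Å (bond order 0.20), N5-H4 at 1.20 Å (0.53), C9-C3 at 1.80 Å (0.57), N4-H4 at 1.37 Å (0.36).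

Is this the summit? According to the calculation, the transition state comes at 27% of the stretch of the path in which the bonds change. The height of the climb comes out as a barrier of 31.6 kcal/mol in electronic energy above the complex of the two partners at B3LYP-D3(BJ)/def2-SVP in the gas phase. On the same geometries the calculation also gives a barrier of 36.8 kcal/mol in electronic energy above the complex of the two partners at ωB97M-V/def2-TZVP//B3LYP-D3(BJ)/def2-SVP in the gas phase.

Next, the question of sequence, taken bond by bond. For the hydrogen against the new carbon-carbon link, the calculation finds that along the path C1-C9 lags behind N5-H4. For the hydrogen against the ring opening, along the path N5-H4 and C9-C3 change together.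

What is still to be done beyond the summit? The distance from C1 to C9 is the thing to watch, along with what is left of the old bonds from H4 to N4 and from C9 to C3. The calculation gives that at 75% of the stretch of the path in which the bonds change the electronic energy at B3LYP-D3(BJ)/def2-SVP in the gas phase is -2.7 kcal/mol above the complex of the two partners, with C1-C9 at 2.15 Å (bond order 0.71), N5-H4 at 1.02 Å (0.86), C9-C3 at 2.31 Å (0.04), N4-H4 at 1.92 Å (0.06).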